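How high is the barrier in the step where a cationic palladium centre holds a boronate through oxygen? The drawing is this: `[Pd+:5](<-[OH:4][B-:1](O)(O)[c:8]1ccc(cc1)F)(<-[P:6](C1CCCCC1)(C1CCCCC1)C1CCCCC1)[c:3]1c2/C(=C/c3[nH]ccc3[O:7]C)C(=O)Nc2ccc1F>>[Pd:5](<-[OH:4][B:1](O)O)(<-[P:6](C1CCCCC1)(C1CCCCC1)C1CCCCC1)([c:8]1ccc(F)cc1)[c:3]1c2c(ccc1F)NC(=O)/C2=C\c1[nH]ccc1[O:7]C`. What happens here is an aryl transfer from boron to palladium (a transmetalation). Pd5 carries P6, the oxindole carbon C3 and the hydroxyl oxygen O4. The neural network potential OrbMol v2 supplied energies and geometries. P6 belongs to tricyclohexylphosphine. B1 carries O4, two further hydroxyl groups and the fluorophenyl ring at C8. The drawing leaves it out, but C8 bridges B1 and Pd5 from the start. Only this step of the coupling was computed, starting from the bound boronate.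

The forecaster took the ipso carbon C8 to be leaning onto Pd5 already, opposite P6, and judged that little reorganisation was needed. It saw the ring of Pd5, O4, B1 and C8 as pre-formed, which made the step look like a slide of C8 from boron to palladium. It reasoned that C8-B1 was already stretched, that the formal negative charge made boron electron-rich, and that the cationic palladium stayed electrophilic in spite of the electron-rich phosphine. From this it settled on a modest barrier, paid mostly for flattening boron and for crowding among the phosphine, the oxindole and the incoming aryl. At the saddle point it placed C8 near its final position, with the aryl ring tilted as it bridged the two atoms. For the end it pictured a neutral diaryl palladium complex with boric acid weakly held through O4. The loss of charge separation and a strong new palladium-aryl bond, set against that aryl's seat opposite the phosphine and a weaker oxygen donor, led it to call the step clearly downhill.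

The measure is gas-phase electronic energy, from the starting minimum. The calculation returns a barrier of 11.5 kcal/mol. The path was followed from one initial conformer. For the barrier the guess stood at 9.0 kcal/mol, 2.5 kcal/mol too low. The step ends 6.2 kcal/mol below its start, which leaves a barrier of 17.7 kcal/mol for the way back. The guess for end minus start, -18.0 kcal/mol, proved 11.8 kcal/mol too low. Along the path, the bond Pd5-C8 is completed, and C8-B1 is lost. Pd5-C8 goes from 2.34 Å through 2.16 Å in the transition structure to 2.04 Å. The forecast of 2.22 Å for the forming bond at the saddle point ended up 0.06 Å too long. At the start C8-B1 is 1.65 Å, at the transition state 1.98 Å. The guess for the breaking bond at the transition state, 1.85 Å, lay 0.13 Å too short. Around Pd5, C8 faces P6 and O4 faces C3 in the transition structure. The angle P6-Pd5-C8 passes from 178° at the saddle point to 176° at the end. At the start Pd5-C3 is 1.98 Å, at the transition state 1.99 Å, at the end 1.98 Å. Pd5-O4 moves from 2.12 Å at the start to 2.14 Å at the saddle point. At the start B1-O4 is 1.55 Å, at the saddle point 1.48 Å, at the end 1.39 Å. The total of the angles between the oxygens at B1 goes from 329° at the start to 341° at the transition state and to 360° at the end. H4 is the hydroxyl hydrogen on O4, and O7 is the methoxy oxygen on the pyrrole ring. H4···O7 passes from 2.6 Å through 3.1 Å at the saddle to 2.0 Å. The potential mimics ωB97M-V with def2-TZVPD.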